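A: Read the reactant `CCOC(=O)/[CH:2]=[CH:4]/[CH2:3][O:1][C:9](C)=[CH2:5]` as drawn. O1 links the methylene C3 to C9, and C9 bears a methyl group and the terminal methylene C5. The ethyl ester sits on C2, which is doubly bonded to C4.
B: Which bonds must change to reach `CCOC(=O)[C@H:2]([CH2:5][C:9](C)=[O:1])[CH:4]=[CH2:3]`?
A: C5-C2 forms and O1-C3 breaks. C9-O1 rises to a double bond, as does C3-C4. C5-C9 drops to a single bond, and so does C4-C2. The six reacting atoms make up the ring at the saddle point, a boat with the ester s-cis.
B: How high would one put it from the structures alone?
A: The forecaster reasoned that the methyl group on C9 should loosen the breaking bond and ease the step somewhat. It thought that the ester on C2 should not add much to the climb. It expected the boat to suffer eclipsing and flagpole-type repulsion that a chair would avoid. For the reaction energy, the forecaster argued that turning an enol ether into a ketone should release energy. It expected that gain to be offset in part by the ester's lost conjugation and by the trade of an internal alkene for a terminal vinyl group.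
B: State the convention.
A: Throughout, the level is ωB97M-V/def2-TZVP//B3LYP-D3(BJ)/def2-SVP in the gas phase and the energies are given in electronic energy, unless something else is named; a barrier is counted from the reactant at its lowest located minimum. The saddle point then stands at a barrier in electronic energy above the reactant at its lowest located minimum at ωB97M-V/def2-TZVP//B3LYP-D3(BJ)/def2-SVP in the gas phase that comes to 36.8 kcal/mol.
B: And the forecast?
A: The blind forecast of 31.0 kcal/mol for the barrier in electronic energy above the reactant at its lowest located minimum at ωB97M-V/def2-TZVP//B3LYP-D3(BJ)/def2-SVP in the gas phase came out 5.8 kcal/mol too low. On the two sides of the step: the blind forecast of -17.0 kcal/mol for the reaction energy in electronic energy between the separate, relaxed molecules of the two sides at ωB97M-V/def2-TZVP//B3LYP-D3(BJ)/def2-SVP in the gas phase came out 1.4 kcal/mol too high, which counts as a hit.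
B: Now change the kind of energy.
A: With vibrations counted, going from electronic energy to electronic energy with zero-point energy at B3LYP-D3(BJ)/def2-SVP in the gas phase lowers the barrier, counted from the reactant at its lowest located minimum, by 1.5 kcal/mol. Next, going from electronic energy to enthalpy at B3LYP-D3(BJ)/def2-SVP in the gas phase lowers the barrier, counted from the reactant at its lowest located minimum, by 1.8 kcal/mol. The harmonic treatment leads to a barrier in free energy (harmonic, 1 atm) above the reactant at its lowest located minimum at ωB97M-V/def2-TZVP//B3LYP-D3(BJ)/def2-SVP in the gas phase that comes to 36.3 kcal/mol.
B: What does the treatment after Grimme do?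
A: Each vibration's entropy is placed between that of a harmonic oscillator and that of a free rotor, nearer the rotor the softer the vibration, while zero-point energy and enthalpy stay harmonic.
B: Its result?
A: It yields a barrier in free energy (low modes after Grimme, 1 atm) above the reactant at its lowest located minimum at ωB97M-V/def2-TZVP//B3LYP-D3(BJ)/def2-SVP in the gas phase that comes to 35.9 kcal/mol. At the other standard state the calculation has a barrier in free energy (low modes after Grimme, 1 M) above the reactant at its lowest located minimum at ωB97M-V/def2-TZVP//B3LYP-D3(BJ)/def2-SVP in the gas phase that comes to 35.9 kcal/mol.
B: Same geometries, other levels?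
A: Side by side, the barrier in electronic energy above the reactant at its lowest located minimum in the gas phase, always with the saddle point and the minima on both sides as optimised at B3LYP-D3(BJ)/def2-SVP, comes to 30.1 kcal/mol at B3LYP-D3(BJ)/def2-SVP, 29.2 kcal/mol at B3LYP-D3(BJ)/def2-TZVP, 33.8 kcal/mol at PBE0-D3(BJ)/def2-SVP and 36.8 kcal/mol at ωB97M-V/def2-TZVP. Against the geometry's own level, in electronic energy in the gas phase, the change from B3LYP-D3(BJ)/def2-SVP to PBE0-D3(BJ)/def2-SVP//B3LYP-D3(BJ)/def2-SVP raises the barrier, counted from the reactant at its lowest located minimum, by 3.7 kcal/mol.
B: Solvent?
A: For acetonitrile, going from the gas phase to the SMD (solvation model based on density) continuum model of acetonitrile at B3LYP-D3(BJ)/def2-SVP, in electronic energy, moves the barrier, counted from the reactant at its lowest located minimum, by 0.5 kcal/mol, which counts as about the same. For toluene, going from the gas phase to the SMD (solvation model based on density) continuum model of toluene at B3LYP-D3(BJ)/def2-SVP, in electronic energy, moves the barrier, counted from the reactant at its lowest located minimum, by 0.1 kcal/mol, which counts as about the same.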